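Question: in the step `Cl[C:3]1=[C:6](C2CC2)[O:8][C:2](=[O:7])[C:4]1=[O:10]>>[O+:7]#[C-:2].Cl[C:3]([C:6](C1CC1)=[O:8])=[C:4]=[O:10]`, which bonds change, in what sequence, where on the path does the transition state lie, and how high is the barrier?

Answer. The reactant is a ring of five atoms. C3 carries the chlorine and C6 carries the cyclopropyl group, and these two carbons are joined by the double bond of the ring. O8 links C6 to C2. C2 carries the carbonyl oxygen O7, C4 carries the carbonyl oxygen O10, and C2 and C4 are bonded directly to each other, so two carbonyl carbons stand side by side in the ring. C4 closes the ring at C3. The chlorine and the cyclopropyl group stay on their carbons in the drawn product, and neither of their bonds is on the list of bonds that change.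

The step drawn here, read from left to right, is a loss of carbon monoxide from a furan-2,3-dione to an alpha-oxoketene.

Two bonds break, O8-C2 and C2-C4. These are the only ring bonds of C2, so C2 leaves with O7 and nothing else. That fragment is `[C-:2]#[O+:7]`. The four ring atoms left behind, with their groups, make up `[O:10]=[C:4]=[C:3](Cl)[C:6](=[O:8])C1CC1`. In that chain, O8-C6 rises to a double bond, C4-C3 rises to a double bond and C3-C6 drops to a single bond. C2-O7 goes from the double bond of the ring carbonyl to the triple bond drawn for the departing fragment. C3 keeps its chlorine and now stands between the ketone carbon C6 and the ketene carbon C4.

From these structures a forecaster made four guesses. The forecaster reasoned that C2-C4 should stretch first because repulsion between the dipoles of its two carbonyls should weaken it. It expected the cumulene forming at C4 to ease that cleavage. O8-C2 was expected to give way second because lone-pair donation from oxygen should lend it partial double-bond character. The forecaster pictured one event through a single transition state. It expected no intermediate and no hidden second stage behind the saddle point. It reasoned that the remaining chain should fall directly to the ketene once C2 was free of C4. The forecaster judged that the transition state should lie roughly midway. The forecaster judged that this step should need moderate heating, and it inferred the height of the barrier from that.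

Now the path itself. For everything that comes next, energies are given in electronic energy at B3LYP-D3(BJ)/def2-SVP in the gas phase, unless something else is named, and a barrier is counted from the minimum at the reactant end of the path. Likewise, the charges are IAO charges and the bond orders are of Wiberg's kind, in the IAO basis.

The atoms to watch along the climb are C2, O8 and C4. 23% into the stretch of the path in which the bonds change, the electronic energy at B3LYP-D3(BJ)/def2-SVP in the gas phase stands at 21.6 kcal/mol above the minimum at the reactant end of the path; O8-C2 is 1.81 Å long (bond order 0.51), C2-C4 is 1.77 Å long (0.69).

Where does the transition state lie? The transition state comes at 54% of the stretch of the path in which the bonds change. The blind forecast that the transition state would be central does not hold: judged by how far the bond changes have come, the transition state is late.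

How high is the climb to that saddle point? The saddle point gives a barrier in electronic energy above the minimum at the reactant end of the path at B3LYP-D3(BJ)/def2-SVP in the gas phase that comes to 30.9 kcal/mol. Beside it stands a barrier in electronic energy above the minimum at the reactant end of the path at ωB97M-V/def2-TZVP//B3LYP-D3(BJ)/def2-SVP in the gas phase that comes to 30.4 kcal/mol. Concerning the height, the blind forecast of 30.0 kcal/mol for the barrier in electronic energy above the minimum at the reactant end of the path at B3LYP-D3(BJ)/def2-SVP in the gas phase came out 0.9 kcal/mol too low, which counts as a hit.

The next question is the sequence. Do the two breaking bonds change together or one after the other? O8-C2 is half changed at 25% of the stretch of the path in which the bonds change, and C2-C4 is half changed at 42% of that stretch. The blind forecast that C2-C4 would change before O8-C2 along the path does not hold: along the path C2-C4 lags behind O8-C2.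

What remains is the shape of the whole profile. Here the forecast that the path would run in one stage holds: the path has a single stage.

Beyond the saddle point, the same two distances and their bond orders are the things to read once more.

98% into the stretch of the path in which the bonds change, the electronic energy at B3LYP-D3(BJ)/def2-SVP in the gas phase stands at 27.5 kcal/mol above the minimum at the reactant end of the path; O8-C2 is 2.50 Å long (bond order 0.07), C2-C4 is 2.72 Å long (0.04). At 98% of that stretch the path is not yet at its end: the energy there lies 5.2 kcal/mol above the minimum at the product end of the path. The calculation gives a reaction energy in electronic energy between the minima at the two ends of the path at B3LYP-D3(BJ)/def2-SVP in the gas phase that comes to 22.3 kcal/mol.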